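Look first at the groups on and next to the reacting atoms, here in the drawing: `COCc1cc[c:4]([N+:3]#[C-:6])cc1>>COCc1cc[c:4]([C:6]#[N:3])cc1`. As drawn, from left to right, this step is a rearrangement of an isocyanide to a nitrile. What stands at C4? C4 is a carbon of a benzene ring, and its two ring neighbours each carry a hydrogen atom. Its third bond goes to N3, the nitrogen of the isocyanide group. And what lies beyond N3? N3 is joined to C6 by a triple bond, and C6 is the end of the group, with N3 as its one neighbour. The drawing puts a formal positive charge on N3 and a formal negative charge on C6. Where is the other substituent? Para to C4, the ring bears a methoxymethyl group: a methylene carbon on the ring, then an ether oxygen, then a methyl group. That group lies three ring bonds from C4, and none of its bonds stands among those that change.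

Which bonds do change? Read them from the labels: C4-C6 forms and C4-N3 breaks, one bond of each kind, in the same step. The atoms N3 and C6 are joined by a triple bond on both sides of the arrow. Both structures hold the same atoms, and the ring hydrogens and the methoxymethyl group stand as they did. What is new in the product? The ring carbon C4 now bears C6, C6 stands between C4 and N3, N3 is the terminal atom of a cyano group, and both formal charges are gone.

Counted from the reactant at its lowest located minimum; in this class one molecule passes through the saddle point; all at B3LYP-D3(BJ)/def2-SVP in the gas phase, the geometries and harmonic frequencies too. Vibrations keep half a quantum each even at absolute zero: the zero-point energy; its change on the way to the saddle point goes into the barrier. A correction of -1.6 kcal/mol leads from 42.0 kcal/mol in electronic energy to 40.4 kcal/mol with zero-point energy. 192 reactions counted for the class: a median correction of -1.6 kcal/mol, four in five between -1.8 kcal/mol and -1.6 kcal/mol. What to try on a further reaction of the class: take off 1.6 kcal/mol, allow a margin of 0.2 kcal/mol; at least four cases in five stayed inside that. Here: 40.4 kcal/mol with the median correction, 40.4 kcal/mol by the calculation: 0.0 kcal/mol apart, inside the margin.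

How often such an estimate holds was counted on some computed cases of the class; for further cases it may hold less often.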